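`[N-:1]=[N+:8]=[O:2].COC[C:7](C(=O)OC)=[CH2:6]`

Five atoms make up the ring in which the bonds change: N1, N8 and O2 of nitrous oxide, and C6 and C7 of the alkene, in `[N-:1]=[N+:8]=[O:2].COC[C:7](C(=O)OC)=[CH2:6]>>COC[C@@:7]1(C(=O)OC)[O:2][N:8]=[N:1][CH2:6]1`. Nitrous oxide is a chain of three atoms with N8 in the middle. N8 carries a formal positive charge, the terminal atom N1 carries a formal negative charge, and O2 at the other end is joined to N8 by a double bond. The partner is an acrylate ester. C6 is its methylene end, with two hydrogens, and is doubly bonded to C7. C7 holds the two substituents of the alkene: a methyl ester group, attached through its carbonyl carbon, and a methoxymethyl group, attached through its methylene carbon. The two ends of the chain add across the double bond, and two bonds form: O2-C7 closes at the substituted carbon, and N1-C6 forms at the methylene end. C7-C6 drops to a single bond, and O2-N8 drops to a single bond. What is new in the product is a ring of five atoms, in which C7 is a stereocentre and N1 and N8 carry no formal charge. We have computed 32 reactions of this reaction's class ourselves and counted them into a card (the numbers of one class's reactions, counted together); as drawn, each of them is a 1,3-dipolar cycloaddition of nitrous oxide to an alkene; they all pair nitrous oxide with N-allylmaleimide, or a monosubstituted or 1,1-disubstituted alkene; the card takes, of each reaction, the path that bonds the substituted carbon of the alkene to the oxygen end of the dipole. Measured from the separated molecules, every barrier here is an electronic energy at ωB97M-V/def2-TZVP//B3LYP-D3(BJ)/def2-SVP in the gas phase. On the card the middle eight tenths of the barriers run from 27.0 kcal/mol to 28.4 kcal/mol, around a median of 27.8 kcal/mol. For a member left out, the estimate by the others' median lies 0.6 kcal/mol from its calculated barrier on the mean; it comes within two kcal/mol for 97% of the members. For this reaction the estimate, the median of the other members, is 27.8 kcal/mol. Computed, this reaction's barrier comes to 28.2 kcal/mol. Among the card's barriers this one lies inside the span that holds eight of ten. At 0.4 kcal/mol too low, the estimate's miss is smaller than the card's mean error of 0.6 kcal/mol. At the saddle point, in eight of ten of the card's reactions O2-C7 measures between 2.11 Å and 2.23 Å; the card's estimate is 2.12 Å, the calculated length 2.16 Å; in eight of ten of the card's reactions N1-C6 measures between 1.91 Å and 2.01 Å; the card's estimate is 1.97 Å, the calculated length 1.91 Å.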